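How high is the barrier of this step, and what margin do I keep for the next one of its kind?

Start from the groups on the reacting atoms, as drawn: `C=C[C:1](=C)[C:8](=[O:9])[NH:5]C>>[O+:9]#[C-:8].C=C[C:1](=C)[NH:5]C`. A carbon-nitrogen bond forms, a carbon-carbon bond breaks, a carbon-nitrogen bond breaks and a carbon-oxygen double bond becomes a triple bond: this step and the other members of its class, steps that start from one molecule, taken from a public data set and computed anew, share this pattern of bonds. Membership goes by the changing bonds and by which of them share an atom, not by what else the molecule bears; the largest member has 10 non-hydrogen atoms.

On the left stands one molecule, an amide built on a diene. C1 is an inner carbon of that diene: it carries a double bond to a methylene end, a single bond to a vinyl group and a single bond to C8. C8 is the carbonyl carbon of the amide, with a double bond to O9 and a single bond to N5. N5 carries one hydrogen and a methyl group, and it has no bond to C1 in the reactant. C1 and N5 are both neighbours of C8, and the new bond joins these two neighbours. In the step, N5-C1 forms, and C8-C1 and N5-C8 break. At the saddle point N5, C1 and C8 form a ring of three atoms, and O9 lies outside it. C8-O9 rises to a triple bond. The products are two molecules. One is carbon monoxide, C8 and O9 alone, drawn with a formal negative charge on C8 and a formal positive charge on O9. The other is an amine on the diene, in which C1 now bears N5 in the place of C8.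

B3LYP-D3(BJ)/def2-SVP for energies, geometries and harmonic frequencies alike, an ideal gas at 298.15 K and 1 atm; in this class one molecule passes through the saddle point, and barriers count from the minimum at the reactant end of the path. Zero-point energy, thermal enthalpy and entropy all change on the way up; the first two changes, and minus the temperature times the third, make the electronic barrier a free energy of activation. A correction of -3.0 kcal/mol leads from this step's barrier of 91.4 kcal/mol in electronic energy to 88.4 kcal/mol in free energy. Over 61 counted steps of the class: a median correction of -2.4 kcal/mol, -3.4 kcal/mol to -1.4 kcal/mol for four in five; this step's correction lies inside that range. With only the electronic barrier of a further step in hand: take off 2.4 kcal/mol, keep 1.0 kcal/mol as margin; at least four of five counted steps lay inside. Here: 89.0 kcal/mol with the median correction, 88.4 kcal/mol by the calculation: 0.6 kcal/mol apart, inside the margin.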